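`Cc1ccc([N:3]=[N+:5]=[N-:1])cc1.C/[CH:7]=[CH:4]\CC#N`

Notes to self on the azide and alkene series, starting with the drawn structures. The azide `Cc1ccc([N:3]=[N+:5]=[N-:1])cc1` is common to all four members: N3 carries the aryl ring, N5 is the middle nitrogen and N1 is the terminal one. On the alkene, C7 carries a methyl group in every member, and C4 carries the group that varies. In the cyanomethyl member, `C/[CH:7]=[CH:4]\CC#N`, C4 is bonded to a methylene carbon, and the cyano group is attached to that carbon. In the nitro member, `C/[CH:7]=[CH:4]\[N+](=O)[O-]`, C4 is bonded straight to the nitrogen of the nitro group. In the formyl member, `C/[CH:7]=[CH:4]\C=O`, C4 is bonded to the carbonyl carbon. In the trifluoromethoxy member, `C/[CH:7]=[CH:4]\OC(F)(F)F`, C4 is bonded to an oxygen, and that oxygen leads on to a carbon with three fluorines.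

Grouped as drawn: nitro and formyl put an atom with a multiple bond directly on C4, trifluoromethoxy puts a singly bonded oxygen there, and cyanomethyl puts a saturated carbon there.

The reaction, drawn for the cyanomethyl member, is `Cc1ccc([N:3]=[N+:5]=[N-:1])cc1.C/[CH:7]=[CH:4]\CC#N>>Cc1ccc([N:3]2[N:5]=[N:1][C@H:7](C)[C@@H:4]2CC#N)cc1`. Every member forms the same two bonds, N3-C4 and N1-C7. C4-C7 drops to a single bond, and so does N3-N5. At the transition state the reacting atoms form a ring of five atoms.

Now the blind forecast. The forecaster reasoned that the alkene's ability to accept electron density would decide the reactivity of this aryl azide. The nitro group should be the strongest acceptor of the set and should pull directly from C4. That alkene should be the best partner and should give the lowest barrier. The formyl group should come next, being conjugated but somewhat weaker than nitro. The forecaster argued that the oxygen lone pair of trifluoromethoxy would donate into the alkene and that the trifluoromethyl group would blunt this with a strong inductive pull. The forecaster judged that this alkene would be neither strongly rich nor strongly poor, and it expected the alkene to be clearly harder to attack than the two conjugated acceptors. The cyanomethyl alkene should have the highest barrier, since the forecaster assumed that a cyano group one saturated carbon away would act only through a weak inductive effect.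

Time for the energies. The setting, unless another is named: electronic energy, ωB97M-V/def2-TZVP//B3LYP-D3(BJ)/def2-SVP, the gas phase, with a barrier measured from the separated molecules.

The blind forecast that the barriers would rise in the order the nitro member, the formyl member, the trifluoromethoxy member and the cyanomethyl member does not hold: in rising order of the barrier in electronic energy above the separated molecules at ωB97M-V/def2-TZVP//B3LYP-D3(BJ)/def2-SVP in the gas phase: the nitro member, 18.1 kcal/mol, and the formyl member, 18.6 kcal/mol, and the cyanomethyl member, 19.1 kcal/mol, about the same; the trifluoromethoxy member, 20.9 kcal/mol.

The calculation has a range of 2.8 kcal/mol between the lowest and the highest value of the barrier in electronic energy above the separated molecules at ωB97M-V/def2-TZVP//B3LYP-D3(BJ)/def2-SVP in the gas phase in the series. Beside it stands a range of 2.8 kcal/mol between the lowest and the highest value of the barrier in electronic energy above the separated molecules at B3LYP-D3(BJ)/def2-SVP in the gas phase in the series.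

What else changes from member to member? Take the reaction energy. In rising order of the reaction energy in electronic energy between the separate, relaxed molecules of the two sides at ωB97M-V/def2-TZVP//B3LYP-D3(BJ)/def2-SVP in the gas phase: the nitro member, -33.8 kcal/mol, and the trifluoromethoxy member, -33.1 kcal/mol, about the same; the cyanomethyl member, -31.9 kcal/mol; the formyl member, -28.6 kcal/mol.

Now the bonds. By bond order is meant the Wiberg bond order in the IAO basis, at B3LYP-D3(BJ)/def2-SVP. The transition state is early in all four members.

Take N1-C7, the bond to the methyl-bearing carbon. In rising order of the length of N1-C7 at the transition state: the formyl member, 1.98 Å, and the nitro member, 1.98 Å, about the same; the trifluoromethoxy member, 2.07 Å, and the cyanomethyl member, 2.08 Å, about the same. In rising order of the share of its change in bond order that N1-C7 has made at the transition state: the cyanomethyl member, 40%, and the trifluoromethoxy member, 40%, about the same; the formyl member, 46%, and the nitro member, 46%, about the same.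

Over at the aryl nitrogen, N3-C4 has covered 32% of the way to its product bond order at the transition state of the cyanomethyl member, and N3-C4 has covered 30% of the way to its product bond order at the transition state of the nitro member. For the two remaining members, N3-C4 has covered 30% of the way to its product bond order at the transition state of the formyl member, and N3-C4 has covered 30% of the way to its product bond order at the transition state of the trifluoromethoxy member.

Two members have a stated ranking of their forming bonds. N1-C7 is further along than N3-C4 at the transition state of the nitro member, and at the transition state of the formyl member, N3-C4 is less advanced than N1-C7.

Looking at both bonds at once, on average the two forming bonds stand at 36% of their change in bond order at the transition state of the cyanomethyl member, and on average the two forming bonds stand at 35% of their change in bond order at the transition state of the trifluoromethoxy member.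

How evenly do the two bonds change across the series? In rising order of the synchronicity at the transition state: the formyl member, 0.79, and the nitro member, 0.79, about the same; the trifluoromethoxy member, 0.86, and the cyanomethyl member, 0.90, about the same.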